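The ethyl group is the one substituent in `CC[C:5](/[CH:6]=[CH:7]\[CH:3]=[CH2:1])=[CH2:8]`, and it stands on C5, an inner carbon of the open chain of six carbons that runs C8, C5, C6, C7, C3, C1. C5 bears no hydrogen: its neighbours are the ethyl group, C6 and C8. C8 is a methylene end, which places the ethyl group directly beside one of the two carbons that become bonded. The opposite end of the chain, C1, is also a methylene end and carries no substituent. C3, C6 and C7 each carry one hydrogen and no other group. Along the chain, as drawn, three double bonds alternate with two single bonds.

The whole change is drawn in `CC[C:5](/[CH:6]=[CH:7]\[CH:3]=[CH2:1])=[CH2:8]>>CC[C:5]1=[CH:6][CH:7]=[CH:3][CH2:1][CH2:8]1`. C1-C8 forms as a new bond between the two methylene ends, and a ring closes. In the same step, C1-C3 drops to a single bond, C7-C6 drops to a single bond, and C5-C8 drops to a single bond. C3-C7 rises to a double bond, and C6-C5 rises to a double bond. Of the bonds in the reactant, none breaks, and no atom enters or leaves.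

The product is `CC[C:5]1=[CH:6][CH:7]=[CH:3][CH2:1][CH2:8]1`, an ethyl-substituted cyclohexadiene with a six-membered ring. Its ring runs C5, C6, C7, C3, C1, C8 and back to C5. The ethyl group remains on C5, now a ring carbon with C6 and C8 as its ring neighbours. C1 and C8 are now adjacent ring methylene groups with two hydrogens each, and C3, C6 and C7 keep their single hydrogens.

A card of this reaction's class is counted over 39 reactions that we have computed ourselves, each with a path that joins its two ends; each is, as drawn, a 6 pi electrocyclic ring closure; all of them start from a 2-substituted hexatriene. The level is ωB97M-V/def2-TZVP//B3LYP-D3(BJ)/def2-SVP in the gas phase, the energies are electronic, and a barrier counts from the minimum at the reactant end of the path. The card's median barrier is 22.8 kcal/mol, and eight of ten of its barriers lie between 21.2 kcal/mol and 24.1 kcal/mol. As an estimate for a member left out, the median of the others has a mean absolute error of 1.0 kcal/mol; for 90% of the members it lies within two kcal/mol. This reaction's own estimate, made without it, is 22.8 kcal/mol. Computed for this reaction itself, the barrier is 24.6 kcal/mol. That lies over the upper end of the span of the card's middle eight tenths. The estimate came out 1.8 kcal/mol too low, a miss larger than the card's mean error of 1.0 kcal/mol. At the saddle point, C1-C8: between 2.27 Å and 2.29 Å in eight of ten of the card's reactions, 2.28 Å by the card's estimate, 2.27 Å in the calculation. The saddle point is central, judged by how far the bond changes have come.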